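In `CC(=O)N(C)[C:4]1=[CH:9][CH:3]=[CH:1][C@H:2]1[SiH:6](C)C>>CC(=O)N(C)[C:4]1=[CH:2][C@H:1]([SiH:6](C)C)[CH:3]=[CH:9]1`, one bond has to be made, Si6-C1, and one has to be broken, Si6-C2. The reactant `CC(=O)N(C)[C:4]1=[CH:9][CH:3]=[CH:1][C@H:2]1[SiH:6](C)C` is a five-membered carbon ring with two double bonds; one ring carbon bears an amide nitrogen, which carries a methyl and an acetyl group, and another bears a dimethylsilyl group. Going round the ring, the atoms are C4, C9, C3, C1 and C2, and C2 closes back onto C4. C4 holds the amide nitrogen. C2 holds Si6 and one hydrogen, and it is the one ring carbon with no double bond. The double bonds are drawn between C4 and C9 and between C3 and C1, and a single bond between C9 and C3 links them. C1 and C2 are neighbours in the ring, so Si6 has to pass from one ring carbon to the next, taking its two methyl groups and its hydrogen along, and the ring stays intact. The product `CC(=O)N(C)[C:4]1=[CH:2][C@H:1]([SiH:6](C)C)[CH:3]=[CH:9]1` has the same ring with the same groups on it. There C1 holds Si6 and one hydrogen and is the ring carbon with no double bond, and C2 keeps one hydrogen and is double-bonded to C4. The two double bonds of the ring have to relocate as well. C2-C4 rises to a double bond and C3-C9 rises to a double bond, while C1-C3 drops to a single bond and C9-C4 drops to a single bond. The ring thus again has two double bonds linked by one single bond, now the one between C9 and C4. C4 keeps its amide nitrogen and stays double-bonded, with C2 as its new partner in place of C9. How high is the saddle point between these two structures?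

No structure was relaxed in a solvent: each number there rests on single points at the gas-phase geometries and is set against the gas phase; energies are electronic, at B3LYP-D3(BJ)/def2-SVP, the barrier counted from the minimum at the reactant end of the path; 0.5 kcal/mol or less counts as about the same. In the calculation, the shift of Si6 from C2 to C1 has a barrier of 15.7 kcal/mol in the gas phase. In acetonitrile the conductor-like model raises the barrier by 0.2 kcal/mol and SMD raises it by 0.2 kcal/mol: both count as about the same as in the gas phase. In toluene the conductor-like model raises the barrier by 0.1 kcal/mol and SMD raises it by 0.1 kcal/mol: both count as about the same as in the gas phase. Acetonitrile and toluene leave the barrier about where the other does, 0.1 kcal/mol apart, both in the conductor-like model. By charge is meant the IAO charge. The labelled atoms are, as drawn, the silicon Si6 and the ring carbons C1, C2, C3, C4 and C9, and the bonds that change at them are Si6-C1, Si6-C2, C2-C4, C3-C9, C1-C3 and C9-C4. Signs aside, the labelled atoms bear about as much charge at the transition state as at the reactant end of the path. Take 100 steps computed alike whose labelled atoms bear about as much charge, signs aside, at the transition state: acetonitrile in the conductor-like model lowers the barrier in 46 of them, leaves it about the same in 36 and raises it in 18; this step is among the 36 with about the same barrier; in SMD acetonitrile leaves this step's barrier about the same.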